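The forecaster thought at once of a reluctant partner on seeing the two structures. The drawing is `[N-:4]=[N+:6]=[O:3].C1CC([CH:1]=[CH2:2])C1>>C1CC([C@@H:1]2[O:3][N:6]=[N:4][CH2:2]2)C1`. As drawn, from left to right, this step is a 1,3-dipolar cycloaddition of nitrous oxide to an alkene. In the drawing, partner A is `[N-:4]=[N+:6]=[O:3]`, which bears O3, N4 and N6, and partner B is `[CH2:2]=[CH:1]C1CCC1`, which bears C1 and C2. Partner B has a four-membered carbon ring on C1, and C2 is the bare methylene end of the double bond. O3 and N4 are the two ends of partner A, with N6 between them. Two bonds form, O3-C1 and N4-C2. C1-C2 drops to a single bond, and O3-N6 drops to a single bond as well. The product holds a five-membered ring of C1, O3, N6, N4 and C2.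

The forecaster judged nitrous oxide a weak and poorly polarizable dipole. It expected a wide gap between the frontier orbitals of this dipole and those of the alkene, and it expected a hard climb from that. Joining two molecules into one should add a further cost in free energy on top of the electronic climb. The forecaster argued that the filled orbital of the alkene was largest at C2. It reasoned that C2 should pair with N4 and that the oxygen end of the empty orbital of the dipole should pair with C1. It concluded that N4-C2 should be the shorter of the two contacts at the transition state and that O3-C1 should be the longer. The forecaster reasoned that little driving force and a hard climb should move the transition state toward the product. It concluded that the forming bonds should still stay short of their final lengths and that the transition state should be central.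

Now the calculation. The search ends at a saddle point with a single imaginary frequency of 443i cm-1. The path runs in one stage. In the finished ring the path ends with O3-C1 measuring 1.45 Å at the product end of the path and N4-C2 measuring 1.47 Å. Take the nitrogen end of the saddle point next. The transition state has N4-C2 measuring 2.00 Å at the transition state. The forecast of 2.05 Å for N4-C2 is 0.05 Å longer than the calculated value and counts as a hit. On the oxygen side, the optimised structure has O3-C1 measuring 2.12 Å. The forecast of 2.35 Å for O3-C1 is 0.23 Å longer than the calculated value. In the motion across the saddle point, O3-C1 makes up 40% of the stretching of the two forming bonds in the imaginary mode, and N4-C2 makes up 60% of the stretching of the two forming bonds in the imaginary mode.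

Lengths are one measure, and bonding is another. For the bonding, charges are IAO charges and bond orders are Wiberg bond orders in the IAO basis, at B3LYP-D3(BJ)/def2-SVP. The bond order of N4-C2 at the transition state, 0.45, is larger than that of O3-C1, 0.31. The bonds of the starting molecules stand at a bond order of 1.48 for C1-C2 at the transition state, a bond order of 1.39 for O3-N6 and a bond order of 2.09 for N4-N6. O3-C1 stands at 34% of its change in bond order, and N4-C2 stands at 46% of its change in bond order. The two forming bonds have made 40% of their change in bond order on average, and the structure has a synchronicity of 0.85 at the transition state. The blind forecast that the transition state would be central does not hold: the transition state is early.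

Between the partners, partner B has given up 0.17 e of charge at the transition state, and partner A has taken up 0.17 e of charge at the transition state. The alkene carbons start the path with C1 with a charge of -0.12 e at the reactant end of the path and C2 with a charge of -0.31 e. At the saddle point the same two atoms have C1 with a charge of -0.06 e at the transition state and C2 with a charge of -0.27 e. Among the frontier orbitals of the separate partners, the gap from the HOMO of partner A to the LUMO of partner B at B3LYP-D3(BJ)/def2-SVP, 9.6 eV, is larger than the gap from the HOMO of partner B to the LUMO of partner A at B3LYP-D3(BJ)/def2-SVP, 6.4 eV.

What remains is the cost of reaching this geometry. For the energies, energies are given in free energy (low modes after Grimme, 1 atm) at ωB97X-D/def2-TZVP//B3LYP-D3(BJ)/def2-SVP in the gas phase and a barrier is counted from the separated molecules, unless something else is named. The 34.2 kcal/mol of electronic energy to distort partner A, the 7.8 kcal/mol of electronic energy to distort partner B and the electronic interaction energy of -20.4 kcal/mol between them add up to the barrier of 21.6 kcal/mol in electronic energy above the separated molecules at B3LYP-D3(BJ)/def2-SVP in the gas phase. Seen from end to end, the step comes with a reaction energy of 4.6 kcal/mol at ωB97X-D/def2-TZVP//B3LYP-D3(BJ)/def2-SVP in the gas phase, in free energy (low modes after Grimme, 1 atm), between the separate, relaxed molecules of the two sides. The last figure is the height of the step, and the calculation arrives at a 41.6 kcal/mol barrier at ωB97X-D/def2-TZVP//B3LYP-D3(BJ)/def2-SVP in the gas phase, in free energy (low modes after Grimme, 1 atm), above the separated molecules. The blind forecast of 38.0 kcal/mol for the barrier in free energy (low modes after Grimme, 1 atm) above the separated molecules at ωB97X-D/def2-TZVP//B3LYP-D3(BJ)/def2-SVP in the gas phase lies 3.6 kcal/mol under the calculated value.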